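`C[C:5](=[CH2:1])[C:8](C)=[O:9].C1C[CH:2]=[CH:4]1`

What has to be known about this step before any energy is quoted? To begin with, the ring in which the bonds change: at the saddle point the reacting atoms C1, C5, C8, O9, C2 and C4 form a ring of six atoms, in the exo shape. The enone `C[C:5](=[CH2:1])[C:8](C)=[O:9]` brings four of them, the chain from the methylene end C1 through C5 and C8 to the carbonyl oxygen O9. Cyclobutene `C1C[CH:2]=[CH:4]1` brings the two carbons of its double bond, C2 and C4.

Which bonds does the drawing require to change? C1-C4 forms and O9-C2 forms, two new bonds. C1-C5 drops to a single bond, C8-O9 drops to a single bond, and C4-C2 drops to a single bond. C5-C8 rises to a double bond. The product `C[C:5]1=[C:8](C)[O:9][C@@H:2]2CC[C@@H:4]2[CH2:1]1` keeps the four-membered carbon ring and carries a new ring with oxygen in it, joined along C4-C2.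

The saddle point and the minima on both sides were optimised at B3LYP-D3(BJ)/def2-SVP; the other levels are single points on those structures. How high is the barrier, and how does the number differ with the level named beside it? A convention comes before any answer: what follows is electronic energy at B3LYP-D3(BJ)/def2-SVP in the gas phase wherever nothing else is named, with each barrier counted from the separated molecules.

Taking the four levels in turn, keeping the structures of the saddle point and of the minima on both sides as B3LYP-D3(BJ)/def2-SVP gave them, the barrier in electronic energy above the separated molecules in the gas phase is 17.2 kcal/mol at B3LYP-D3(BJ)/def2-SVP, 20.8 kcal/mol at M06-2X/6-31G(d), 24.4 kcal/mol at M06-2X/def2-TZVP and 24.3 kcal/mol at ωB97M-V/def2-TZVP.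

What does the step give back once both bonds are closed? For the geometry's own level the calculation finds a reaction energy in electronic energy between the separate, relaxed molecules of the two sides at B3LYP-D3(BJ)/def2-SVP in the gas phase that comes to -33.1 kcal/mol. Next stands a reaction energy in electronic energy between the separate, relaxed molecules of the two sides at M06-2X/6-31G(d)//B3LYP-D3(BJ)/def2-SVP in the gas phase that comes to -37.4 kcal/mol. With the other basis set there is a reaction energy in electronic energy between the separate, relaxed molecules of the two sides at M06-2X/def2-TZVP//B3LYP-D3(BJ)/def2-SVP in the gas phase that comes to -31.9 kcal/mol. The remaining level yields a reaction energy in electronic energy between the separate, relaxed molecules of the two sides at ωB97M-V/def2-TZVP//B3LYP-D3(BJ)/def2-SVP in the gas phase that comes to -31.7 kcal/mol.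

How does each barrier stand against that of the geometry's own level? In the same order of levels: in electronic energy in the gas phase, the change from B3LYP-D3(BJ)/def2-SVP to M06-2X/6-31G(d)//B3LYP-D3(BJ)/def2-SVP raises the barrier, counted from the separated molecules, by 3.6 kcal/mol. Then, in electronic energy in the gas phase, the change from B3LYP-D3(BJ)/def2-SVP to M06-2X/def2-TZVP//B3LYP-D3(BJ)/def2-SVP raises the barrier, counted from the separated molecules, by 7.2 kcal/mol. Lastly, in electronic energy in the gas phase, the change from B3LYP-D3(BJ)/def2-SVP to ωB97M-V/def2-TZVP//B3LYP-D3(BJ)/def2-SVP raises the barrier, counted from the separated molecules, by 7.1 kcal/mol.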